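In `[CH2:2]=[O+:6][O-:5].CC(C)O[CH:3]=[CH2:8]>>CC(C)O[C@@H:3]1[CH2:2][O:6][O:5][CH2:8]1` two bonds form, C2-C3 and O5-C8, while C2-O6 and C3-C8 each drop to a single bond. As drawn, from left to right, this step is a 1,3-dipolar cycloaddition of a carbonyl oxide to an alkene. Note to self, the left side: `[CH2:2]=[O+:6][O-:5]` is the carbonyl oxide, a three-atom chain with C2 as a methylene end, a formal plus charge on the middle atom O6 and a formal minus charge on the terminal O5. Its partner `[CH2:8]=[CH:3]OC(C)C` is the alkene, with C3 and C8 as its two carbons: C3 carries the isopropoxy group through an ether oxygen plus one hydrogen, and C8 is a bare methylene end. On the right stands one molecule, `CC(C)O[CH:3]1[CH2:2][O:6][O:5][CH2:8]1`, a neutral five-membered ring of three carbons and two adjacent oxygens. The two formal charges are gone there, and C3, despite its stereo mark in the reaction drawing, is not a stereocentre: its two ring branches differ only in their labels. Throughout this class two molecules become one; energies, geometries and harmonic frequencies alike come from B3LYP-D3(BJ)/def2-SVP, gas phase; for both reaction energies the reactant side's energy is taken off the product side's: a difference between the separate, relaxed molecules of the two sides; free energies are for ideal gases at 298.15 K, each species at 1 atm. In electronic energy the reaction energy is -62.4 kcal/mol, in free energy -45.0 kcal/mol: this step's correction comes to +17.4 kcal/mol. Two molecules end as one, so free motion has turned into vibration: the entropy term alone comes to +13.7 kcal/mol; zero-point energy and thermal enthalpy make up the other +3.7 kcal/mol of the correction. Taking every class together, over 22,021 computed steps in which two molecules become one, none larger than 28 non-hydrogen atoms, the middle one of the corrections is +18.1 kcal/mol; four in five stay between +16.1 kcal/mol and +19.7 kcal/mol; a step of an unknown class can go by this: add 18.1 kcal/mol to its electronic reaction energy, give or take 2.0 kcal/mol. The margin is too narrow for some kinds of joining, though, whose correction is only about 15 kcal/mol. For the 241 steps counted in this class alone the correction has a median of +17.9 kcal/mol and spans +17.2 kcal/mol to +18.6 kcal/mol in four cases of five; this step lies inside that range. The finer rule puts the reaction energy in free energy of a further step of the class at its electronic reaction energy plus 17.9 kcal/mol, margin 0.7 kcal/mol, as far as that range reaches from the median; it is the correction's spread that the margin measures: how accurate the reaction energy is at this level is another matter. Here the rule by the count of molecules yields -44.3 kcal/mol and the calculation -45.0 kcal/mol: a gap of 0.7 kcal/mol, inside that rule's margin of 2.0 kcal/mol. By the class's rule the estimate is -62.4 kcal/mol plus 17.9 kcal/mol, or -44.5 kcal/mol: a gap of 0.5 kcal/mol to the computed -45.0 kcal/mol, inside that rule's margin of 0.7 kcal/mol; of the two the class's rule lands nearer.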